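The question asks which bonds change in the step `COC(=O)C[S:4]C.CC(C)[C:3](=[O:1])[O:6][OH:9]>>COC(=O)C[S@:4](C)=[O:9].CC(C)[C:3]([OH:1])=[O:6]` and what the calculation makes of its barrier.

S4 is a sulfur atom with two carbon neighbours: a methyl group, and a methylene group whose other bond goes to the carbonyl carbon of a methyl ester. The ester group therefore stands one carbon away from S4, and S4 bears no oxygen as drawn. In the second molecule, C3 carries an isopropyl group, a double bond to O1 and a single bond to O6. O6 is joined to O9, and O9 bears H9, so the chain from C3 ends in a hydroxyl group on the peroxide link. Neither molecule holds a ring, and neither carries a formal charge.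

The step drawn here, read from left to right, is an oxidation of a sulfide or thiophene at sulfur by a peracid.

The reacting atom of the sulfide is S4, and the oxygen it takes up is O9, the end of the peroxide chain. Two bonds form and two break. The new bond S4-O9 forms, and O9-O6 breaks, which separates O9 from the peracid. O9-H9 breaks as well, and H9-O1 forms, which places the hydrogen on the other oxygen of C3. In the same step C3-O1 drops to a single bond and O6-C3 rises to a double bond. The ester group, the isopropyl group and the methyl group on S4 keep all their bonds. What is new in the products is this: in `COC(=O)C[S@:4](C)=[O:9]`, S4 bears O9 and is drawn with a defined configuration, and in `CC(C)[C:3](=[O:6])[OH:1]`, C3 bears O6 as its carbonyl oxygen and O1 as its hydroxyl oxygen.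

Geometries from B3LYP-D3(BJ)/def2-SVP; on them electronic energies in the gas phase, barriers from the separated molecules. -6.9 kcal/mol: by so much this step's barrier moves from B3LYP/def2-SVP, 9.1 kcal/mol, to B3LYP-D3(BJ)/def2-SVP, 2.2 kcal/mol. Over 56 steps of the class, computed alike, that change has a median of -3.8 kcal/mol; its middle eight tenths run from -5.6 kcal/mol to -3.2 kcal/mol: this step lies under the lower end of that span. A next step of this class computed alike: its barrier at B3LYP/def2-SVP plus the class's median, give or take 1.8 kcal/mol, is what to expect at B3LYP-D3(BJ)/def2-SVP: it held in eight of ten or more of these steps. This step's own sum, 5.3 kcal/mol, misses its barrier at B3LYP-D3(BJ)/def2-SVP by 3.1 kcal/mol: more than the allowance.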